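What sits on the reacting atoms? Start with the two molecules as drawn, `CC[C:4]#[N+:2][CH2-:8]` and `CCC(=O)/[CH:1]=[CH:5]\C`. One has an ethyl group on C4, and C4 is bonded to N2, which is bonded to C8, a methylene end that carries the formal negative charge. The other has the propanoyl group on C1 and a methyl group on C5, with C1 and C5 joined by a double bond and the two groups cis to each other.

What has to be settled next is which end meets which. Two new carbon-carbon bonds must form, and the ends can pair in two ways. The propanoyl-bearing carbon at substituted carbon path joins C4 to C1 and C8 to C5: `CC[C:4]#[N+:2][CH2-:8].CCC(=O)/[CH:1]=[CH:5]\C>>CCC(=O)[C@H:1]1[C:4](CC)=[N:2][CH2:8][C@H:5]1C`. The propanoyl-bearing carbon at unsubstituted carbon path joins C4 to C5 and C8 to C1: `CC[C:4]#[N+:2][CH2-:8].CCC(=O)/[CH:1]=[CH:5]\C>>CCC(=O)[C@@H:1]1[CH2:8][N:2]=[C:4](CC)[C@@H:5]1C`. On each path C1-C5 drops to a single bond, and C4-N2 drops from a triple to a double bond.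

What could be said of this fork with no energy in hand? The forecaster reasoned, probably mistakenly, that the filled orbital of the ylide would be concentrated on C8; in such a nitrile ylide that orbital is usually at least as large on the nitrile carbon, C4. It reasoned that the empty orbital of the enone would be largest at C5, the carbon remote from the carbonyl. From those premises the forecaster argued that sending C8 to C1 would be a mismatch of orbital coefficients, and that this mismatch should cost energy. It thought that the methyl group on C5 would dampen the electrophilicity there and reduce the gap. The forecaster expected that the propanoyl-bearing carbon at substituted carbon path would have the lower barrier, and that a gap of definite size would separate the two paths.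

For the energies, here the level is ωB97M-V/def2-TZVP//B3LYP-D3(BJ)/def2-SVP in the gas phase, energies are told in electronic energy and a barrier is measured from the separated molecules, save where something else is named. The blind forecast that the propanoyl-bearing carbon at substituted carbon path would have the lower barrier does not hold: the barrier in electronic energy above the separated molecules at ωB97M-V/def2-TZVP//B3LYP-D3(BJ)/def2-SVP in the gas phase on the propanoyl-bearing carbon at substituted carbon path, 1.1 kcal/mol, is higher than that on the propanoyl-bearing carbon at unsubstituted carbon path, 0.0 kcal/mol. As for the size of the separation, the blind forecast of 3.0 kcal/mol for the gap by which the propanoyl-bearing carbon at substituted carbon path would lie below the other, both barriers taken in electronic energy above the separated molecules at ωB97M-V/def2-TZVP//B3LYP-D3(BJ)/def2-SVP in the gas phase, came out 4.1 kcal/mol too large.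

How far apart, then, do the two paths stand? The barrier in electronic energy above the separated molecules at ωB97M-V/def2-TZVP//B3LYP-D3(BJ)/def2-SVP in the gas phase of the propanoyl-bearing carbon at substituted carbon path lies 1.1 kcal/mol above that of the propanoyl-bearing carbon at unsubstituted carbon path. The propanoyl-bearing carbon at unsubstituted carbon path is favoured over the propanoyl-bearing carbon at substituted carbon path, of the paths computed.

What do the two transition states look like? Charges are IAO charges and bond orders are Wiberg bond orders in the IAO basis, at B3LYP-D3(BJ)/def2-SVP. The transition state is early in both paths. How far has each new bond come? C4-C1 has covered 16% of the way to its product bond order at the transition state of the propanoyl-bearing carbon at substituted carbon path, and C8-C5 has covered 27% of the way to its product bond order. Turning to the other path, C4-C5 has covered 25% of the way to its product bond order at the transition state of the propanoyl-bearing carbon at unsubstituted carbon path, and C8-C1 has covered 13% of the way to its product bond order.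

Can the charges tell the paths apart? The two paths are about the same in the charge on C4 and the charge on C8, all at the transition state. That leaves C1 and C5 to examine. The calculation places a charge of -0.22 e on C1 at the transition state of the propanoyl-bearing carbon at substituted carbon path beside a charge of -0.10 e on C5. The other path has a charge of -0.25 e on C1 at the transition state of the propanoyl-bearing carbon at unsubstituted carbon path beside a charge of -0.07 e on C5.

And the products of the two paths? The reaction energy in electronic energy between the separate, relaxed molecules of the two sides at ωB97M-V/def2-TZVP//B3LYP-D3(BJ)/def2-SVP in the gas phase on the propanoyl-bearing carbon at unsubstituted carbon path, -76.0 kcal/mol, and that on the propanoyl-bearing carbon at substituted carbon path, -76.3 kcal/mol, are about the same.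

One question remains: what does the level used for the geometries give for the same two barriers? The barrier in electronic energy above the separated molecules at B3LYP-D3(BJ)/def2-SVP in the gas phase on the propanoyl-bearing carbon at unsubstituted carbon path, -3.1 kcal/mol, is lower than that on the propanoyl-bearing carbon at substituted carbon path, -1.9 kcal/mol.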